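Question: which bonds have to be made and broken in `C[S@:6](=[O:9])[C@:4](C)(c1ccc(C(F)(F)F)cc1)[CH3:3]>>C[S:6][OH:9].C[C:4](c1ccc(C(F)(F)F)cc1)=[CH2:3]`, what stands at the reacting atoms, and what does the calculation give for this step?

The step drawn here, read from left to right, is a sulfoxide syn elimination.

Answer: H3-O9 has to form, and H3-C3 and C4-S6 have to break, with H3 passing from C3 to O9. C3-C4 rises to a double bond, and the bond between sulfur and oxygen is drawn double on the left and single on the right.

The left side holds one molecule, the sulfoxide. Its sulfur, S6, has three partners: a methyl group, O9 and C4. S6 is drawn with a defined configuration. C4 has four partners: S6, C3, another methyl group and a benzene ring. That ring bears a trifluoromethyl group para to C4. C3 is itself a methyl carbon, and H3 is one of its three hydrogens. O9 carries no hydrogen on this side, and its one partner is S6.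

The right side holds two molecules. One is methanesulfenic acid, a small molecule in which S6 has two partners, its methyl group and O9, and in which O9 bears the former H3. The other is an alkene with no sulfur in it. C3 is its methylene end, with two hydrogens, and C4 is its inner alkene carbon, bearing the methyl group and the ring with its trifluoromethyl group.

By reaction energy is meant the difference between the separate, relaxed molecules of the two sides; one set of geometries, optimised at B3LYP-D3(BJ)/def2-SVP, serves both levels; the energies are electronic, in the gas phase.

The reaction energy of this step is 2.5 kcal/mol at B3LYP/def2-SVP, 12.3 kcal/mol at B3LYP-D3(BJ)/def2-SVP; that is a shift of +9.8 kcal/mol.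

Within the class, over 87 counted steps, the same change of level shifts the reaction energy by +7.5 kcal/mol in the median, by +6.2 kcal/mol to +11.4 kcal/mol in eight of ten; this step is among those counted and lies inside that span.

For a further step of this class, its reaction energy at B3LYP/def2-SVP plus 7.5 kcal/mol stands for the one at B3LYP-D3(BJ)/def2-SVP, allowing 3.9 kcal/mol (how far the span above reaches from its median); that margin is on the change of level alone.

Worked on this step, 2.5 kcal/mol plus 7.5 kcal/mol makes 10.0 kcal/mol; at B3LYP-D3(BJ)/def2-SVP the calculation gives 12.3 kcal/mol; 2.3 kcal/mol apart, inside the margin.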